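`C1CC[CH:9]=[N+:5]([O-:1])C1.CN(C)[C:3]#[N:8]`

We begin with the ring of five atoms in which the bonds change: O1, N5, C9, N8 and C3. Let us put the whole step on the board: `C1CC[CH:9]=[N+:5]([O-:1])C1.CN(C)[C:3]#[N:8]>>CN(C)[C:3]1=[N:8][C@@H:9]2CCCC[N:5]2[O:1]1`. As drawn, from left to right, this step is a 1,3-dipolar cycloaddition of a nitrone to a cyano group. Partner A is `[O-:1][N+:5]1=[CH:9]CCCC1`, which bears O1, N5 and C9, and partner B is `CN(C)[C:3]#[N:8]`, which bears C3 and N8.

The drawn ring of partner A has six members, five carbons and one nitrogen. N5 carries a formal positive charge and O1, bonded to it, a formal negative one. C9 holds one hydrogen and is double-bonded to N5. In partner B, C3 bears the dimethylamino group and is triple-bonded to N8. Two bonds form, C9-N8 and O1-C3. C9-N5 drops to a single bond. N8-C3, drawn triple on the left, is drawn double on the right. In the product, C9 and N5 are shared by the old ring and the new one.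

What is open? Do the two new bonds grow in one event, or does one wait for the other? Where between reactants and product does the saddle point lie? Which partner gives up electrons, and what does it cost to bend each one into shape?

Let us go to the saddle point. The optimised structure has 2.08 Å for C9-N8 and 1.98 Å for O1-C3 at the transition state. The closed ring has a C9-N8 distance of 1.46 Å at the product end of the path and an O1-C3 distance of 1.38 Å.

Now we need a measure of progress, and here the charges are IAO charges and the bond orders are of Wiberg's kind, in the IAO basis, at B3LYP-D3(BJ)/def2-SVP. On that measure, C9-N8 stands at 35% of its change in bond order at the transition state, and O1-C3 stands at 35% of its change in bond order. O1-C3 and C9-N8 are about equally far along at the transition state. Following the whole path, along the path C9-N8 and O1-C3 change together. As for its place on that path, the transition state is early.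

Which way does the charge go? In the calculation, partner A has given up 0.10 e of charge at the transition state, and partner B has taken up 0.10 e of charge at the transition state. And the frontier orbitals? Here the gap from the HOMO of partner B to the LUMO of partner A at B3LYP-D3(BJ)/def2-SVP, 6.2 eV, is smaller than the gap from the HOMO of partner A to the LUMO of partner B at B3LYP-D3(BJ)/def2-SVP, 6.6 eV.

On to energies, and we fix the convention: unless something else is named, barriers are counted from the separated molecules and given in electronic energy, in the gas phase, at ωB97M-V/def2-TZVP//B3LYP-D3(BJ)/def2-SVP. What does the bending cost? For the two partners, the electronic distortion energy of partner B at B3LYP-D3(BJ)/def2-SVP in the gas phase, 11.1 kcal/mol, is smaller than that of partner A, 15.3 kcal/mol. Set against that cost is an electronic interaction energy of -25.4 kcal/mol between the two distorted partners at the transition state at B3LYP-D3(BJ)/def2-SVP in the gas phase.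

How high is the climb? The calculation gives a barrier of 4.7 kcal/mol above the separated molecules, in electronic energy at ωB97M-V/def2-TZVP//B3LYP-D3(BJ)/def2-SVP in the gas phase.

Where does the step end? The closed ring lies at a -38.7 kcal/mol reaction energy between the separate, relaxed molecules of the two sides, in electronic energy at ωB97M-V/def2-TZVP//B3LYP-D3(BJ)/def2-SVP in the gas phase.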